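At the reactant end of the path, before any bond has started to change, the step consists of two molecules. Written with labels on the reacting atoms, the step is `[CH:4]#[N+:3][CH2-:5].CC(=O)OCC[C:6]#[CH:8]>>CC(=O)OCC[C:6]1=[CH:8][CH:4]=[N:3][CH2:5]1`. As drawn, from left to right, this step is a 1,3-dipolar cycloaddition of a nitrile ylide to an alkyne.

Take the nitrile ylide as drawn. Its three-atom chain runs C4, N3, C5. C4 carries one hydrogen and is joined to N3 by a triple bond. N3 carries the formal positive charge and is joined to C5 by a single bond. C5 is a methylene end, with two hydrogens and the formal negative charge. The two carbon ends of this chain carry hydrogen and nothing else.

The alkyne is terminal. C8 carries one hydrogen, and C6 carries the sole substituent of the triple bond, a chain of two methylene groups. That chain ends at the single-bonded oxygen of an acetate ester, which places the ester group some way along from C6: two carbons, then the oxygen, then the carbonyl carbon with its methyl group.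

What has to change can be read off the drawings. Two bonds form. C4-C8 joins the hydrogen-bearing end of the ylide to the hydrogen-bearing end of the alkyne, and C5-C6 joins the methylene end to the substituted alkyne carbon. No bond breaks as drawn. C8-C6 drops to a double bond. The carbon-nitrogen triple bond of the ylide appears in the product as a double bond between the same two atoms, and the formal charges on N3 and C5 are gone.

The product is a five-membered ring holding one nitrogen. Followed round, its atoms run C6, C8, C4, N3, C5 and back to C6. C6 keeps the chain that leads to the ester group, and it is bonded to C8 by a double bond and to C5 by a single bond. C8 and C4 each keep their one hydrogen. C5 remains a methylene group, now standing between N3 and C6. The chain and the ester group are drawn alike on both sides of the arrow, and they are the sole substituent on the ring.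

How far a bond has come means the share that it has made of its change in Wiberg bond order between the path's two ends; energies are electronic, at B3LYP-D3(BJ)/def2-SVP, in the gas phase, counted from the complex of the two partners. This step's barrier is 11.3 kcal/mol and its reaction energy -88.0 kcal/mol. At the saddle point C4-C8 measures 2.43 Å (bond order 0.23) and C5-C6 measures 2.45 Å (bond order 0.21). At the saddle point the two forming bonds have come 20% of their way on the mean; its class, 207 steps computed alike, has a median of 19%, with eight of ten from 16% to 20%: this step lies at the upper edge of that span, within a point of its end. Halved at the median of their reaction energies, -86.8 kcal/mol, these steps show a median of 18% at the saddle points of the more downhill half and of 19% in the other half: within a point of each other: in this class the two halves do not part; this step is of the more downhill half. Three classes computed alike, in the order of their median reaction energies, each with that median and with the median of how far the bonds have come at its saddle points: this step's own class, 207 steps: -86.8 kcal/mol, 19%; 30 steps of the kind a gas-phase four-centre addition of a single alcohol molecule across the carbonyl group of a ketene: -10.6 kcal/mol, 49%; 117 steps of the kind a four-centre beta-elimination of a 2-substituted ethylsilane: -7.2 kcal/mol, 54%. Within 3 points of the median of this step's class: there lie eight of ten or more of its steps, and so much a next step of the class has to allow for.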